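Which bonds change in this molecule, and what margin belongs on its barrier?

Begin with the groups around the reacting atoms, which the drawing gives you: `CCc1cccc[c:6]1[N+:2]#[C-:3]>>CCc1cccc[c:6]1[C:3]#[N:2]`.

As drawn, from left to right, this step is a rearrangement of an isocyanide to a nitrile.

Take the left side of the drawing. The molecule carries a benzene ring of six carbons, with two substituents on neighbouring ring carbons. One substituent is an ethyl group, a methylene joined to a terminal methyl. The other is the isocyano group, and the reaction takes place there.

Now look at the labelled atoms. The ring carbon C6 bears the nitrogen N2, and N2 is triply bonded to the terminal carbon C3. C3 has N2 as its one neighbour. As drawn, N2 carries a formal positive charge and C3 a formal negative charge, so the group as a whole is neutral.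

C6 itself has three neighbours: N2, a ring carbon that bears a hydrogen, and the ring carbon that bears the ethyl group. The ethyl group therefore sits on the ring position right next to the reacting carbon, and it is bonded to neither N2 nor C3. The other ring carbons each bear a hydrogen.

Two bonds change in this step: C6-C3 forms and C6-N2 breaks. The triple bond between the two atoms of the group is drawn on both sides, and the ethyl group is the same on both sides.

What is new in the product, `CCc1cccc[c:6]1[C:3]#[N:2]`, is the bond from the ring to carbon: C6 now bears C3, C3 bears C6 and N2, and N2 is the terminal atom. N2 and C3 are formally uncharged here, and the new substituent is a cyano group.

Both barriers count from the reactant at its lowest located minimum, at B3LYP-D3(BJ)/def2-SVP, with geometries and harmonic frequencies of that level, as an ideal gas at 298.15 K and 1 atm; in this class one molecule passes through the saddle point.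

Added here are the changes in zero-point energy and thermal enthalpy and the entropy term, which is minus the temperature times the change in entropy.

A correction of -1.3 kcal/mol leads from 42.0 kcal/mol in electronic energy to 40.7 kcal/mol in free energy.

Four in five of 192 counted reactions of the class show a correction from -1.9 kcal/mol to -1.3 kcal/mol, median -1.5 kcal/mol; here it lies at the upper end of that range.

A margin of 0.4 kcal/mol around the electronic barrier less 1.5 kcal/mol took in at least four in five of these reactions: keep it for a further reaction.

42.0 kcal/mol less 1.5 kcal/mol leaves 40.5 kcal/mol; computed: 40.7 kcal/mol; the gap, 0.2 kcal/mol, lies inside the margin.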